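Read as drawn, `CC(C)C/[CH:9]=[CH:1]/[O:5][CH2:3]/[CH:7]=[CH:2]/C` is a chain of six reacting atoms with one alkyl group at each end. The isobutyl group stands on C9, the outer carbon of the double bond between C9 and C1. C1 is bonded to the ether oxygen O5, and O5 is joined on its other side to the methylene carbon C3. C3 is attached to C7, and C7 is double-bonded to C2, which bears the methyl group. Both double bonds are drawn trans. C1, C3 and C7 carry only hydrogen besides their neighbours in the chain. The two ends of that chain, C9 and C2, are the atoms that must meet.

The step is written in full as `CC(C)C/[CH:9]=[CH:1]/[O:5][CH2:3]/[CH:7]=[CH:2]/C>>CC(C)C[C@H:9]([C@H:2](C)[CH:7]=[CH2:3])[CH:1]=[O:5]`. C9-C2 forms and O5-C3 breaks. C1-O5 rises to a double bond and C3-C7 rises to a double bond, while C9-C1 drops to a single bond and C7-C2 drops to a single bond. C1 becomes an aldehyde carbon. Both paths make and break exactly these bonds, and they go by different names: the reacting atoms form a ring of six atoms at each transition state, a boat on one path and a chair on the other. The boat path ends at `[CH2:3]=[CH:7][C@@H:2](C)[C@H:9]([CH:1]=[O:5])CC(C)C` and the chair path at `[CH2:3]=[CH:7][C@H:2](C)[C@H:9]([CH:1]=[O:5])CC(C)C`, two structures that differ in the configuration at C2.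

The forecaster reasoned that in the chair both the isobutyl group and the methyl group could sit pseudoequatorial. It reasoned that the boat would suffer eclipsing along its sides. The forecaster argued that the boat would also push the two groups closer together. The forecaster thought that nothing in this open chain would favour the boat. The forecaster expected that the chair path would have the lower barrier, by the ordinary chair-boat difference somewhat enlarged by the isobutyl group. It guessed one figure for that gap.

Energies are given in electronic energy at ωB97M-V/def2-TZVP//B3LYP-D3(BJ)/def2-SVP in the gas phase, unless something else is named, and a barrier is counted from the reactant at its lowest located minimum. The blind forecast that the chair path would have the lower barrier holds: the barrier in electronic energy above the reactant at its lowest located minimum at ωB97M-V/def2-TZVP//B3LYP-D3(BJ)/def2-SVP in the gas phase on the boat path, 36.9 kcal/mol, is higher than that on the chair path, 32.3 kcal/mol. As for the size of the difference, the blind forecast of 4.0 kcal/mol for the gap by which the chair path would lie below the other, both barriers taken in electronic energy above the reactant at its lowest located minimum at ωB97M-V/def2-TZVP//B3LYP-D3(BJ)/def2-SVP in the gas phase, came out 0.6 kcal/mol too small, which counts as a hit. Path against path, the barrier in electronic energy above the reactant at its lowest located minimum at ωB97M-V/def2-TZVP//B3LYP-D3(BJ)/def2-SVP in the gas phase of the chair path lies 4.6 kcal/mol below that of the boat path. The chair path is favoured over the boat path, of the paths computed.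

How do the two saddle points differ in their geometry? The two bonds to watch are C9-C2 and O5-C3. For what comes next, by bond order is meant the Wiberg bond order in the IAO basis, by charge the IAO charge, at B3LYP-D3(BJ)/def2-SVP. On the boat path the optimised structure has C9-C2 at 2.48 Å and O5-C3 at 2.06 Å at the boat transition state. There, at the boat transition state, C9-C2 is less advanced than O5-C3. The chair path has C9-C2 at 2.39 Å and O5-C3 at 1.99 Å at the chair transition state. Here too the two bonds differ in progress: O5-C3 is further along than C9-C2 at the chair transition state. The transition state is central in both paths.

Set side by side, C9-C2 at the chair transition state, 2.39 Å, is shorter than that bond at the boat transition state, 2.48 Å, and O5-C3 at the chair transition state, 1.99 Å, is shorter than that bond at the boat transition state, 2.06 Å. Turning to the charges, the two paths are about the same in the charge on C9, the charge on O5, the charge on C3 and the charge on C2, all at the transition state.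

Does the O5-C3 distance at the transition state go along with the barrier here?

In this pair the lower barrier in electronic energy above the reactant at its lowest located minimum at ωB97M-V/def2-TZVP//B3LYP-D3(BJ)/def2-SVP in the gas phase goes with the shorter O5-C3 distance at the transition state.

Now the reaction energies. The reaction energy in electronic energy between the separate, relaxed molecules of the two sides at ωB97M-V/def2-TZVP//B3LYP-D3(BJ)/def2-SVP in the gas phase on the boat path, -15.4 kcal/mol, is lower than that on the chair path, -13.8 kcal/mol. A second pair of barriers stands beside these: the barrier in electronic energy above the reactant at its lowest located minimum at B3LYP-D3(BJ)/def2-SVP in the gas phase on the boat path, 30.1 kcal/mol, is higher than that on the chair path, 26.8 kcal/mol.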